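`C[C:3]#[N+:5][O-:1].CC[C:4]#[C:9]C(=O)OC`

How far along its path does the saddle point of this step lie, and where does it stand among the steps of its class? The bonds change in a ring of five reacting atoms at the saddle point, with C3, N5 and O1 from one molecule and C4 and C9 from the other, in the reaction `C[C:3]#[N+:5][O-:1].CC[C:4]#[C:9]C(=O)OC>>CC[c:4]1[o:1][n:5][c:3](C)[c:9]1C(=O)OC`. As drawn, from left to right, this step is a 1,3-dipolar cycloaddition of a nitrile oxide to an alkyne.

The nitrile oxide is `C[C:3]#[N+:5][O-:1]`. Its three reacting atoms form a chain: C3 is joined to N5 by a triple bond, N5 carries the formal positive charge, and O1, joined to N5 by a single bond, carries the formal negative charge. C3 bears a methyl group, while N5 and O1 bear no substituent.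

The alkyne is `CC[C:4]#[C:9]C(=O)OC`. The two ends of its triple bond, C4 and C9, carry different groups. C4 bears an ethyl group, attached through its methylene carbon. C9 bears a methyl ester group, attached through its carbonyl carbon. None of the five reacting atoms carries a hydrogen.

The product is `CC[c:4]1[o:1][n:5][c:3](C)[c:9]1C(=O)OC`, an isoxazole, which is a neutral five-membered ring. Reading the labels round this ring gives O1, N5, C3, C9, C4 and back to O1.

Two bonds form. C3-C9 joins the methyl-bearing carbon of the nitrile oxide to the ester-bearing carbon of the alkyne. O1-C4 joins the oxygen of the nitrile oxide to the ethyl-bearing carbon of the alkyne. No bond breaks as drawn: N5-O1, C3-N5 and C9-C4 all stay between the same atoms. The two drawn triple bonds, C3-N5 and C9-C4, appear in the product as ring bonds. Both formal charges are absent from the product. The methyl group, the ester group and the ethyl group stay on the atoms that bore them, and in the product they occupy three neighbouring ring positions, with the ester group on C9 between the methyl group on C3 and the ethyl group on C4.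

Energies are electronic, at B3LYP-D3(BJ)/def2-SVP in the gas phase, counted from the complex of the two partners; how far a bond has come means the share made of its change in Wiberg bond order between the path's two ends. The barrier comes to 17.0 kcal/mol, the reaction energy to -78.5 kcal/mol. At the saddle point C3-C9 measures 2.29 Å (bond order 0.23) and O1-C4 measures 2.24 Å (bond order 0.22). On the mean the two forming bonds have come 19% of their way at the saddle point; the 118 steps of its class computed alike show a median of 18%, eight of ten between 16% and 20%: this step lies at the upper edge of that span. Cut in two at their median reaction energy, -76.2 kcal/mol, these steps part so: the more downhill half has its saddle points at a median of 17%, the other half at 19%: in this class the bonds have come less far at the saddle points of the more downhill steps; this step is of the more downhill half. Beside two other classes computed alike, from the most downhill on, each with its median reaction energy and the median of how far the bonds have come at its saddle points: this step's class, 118 steps: -76.2 kcal/mol, 18%; a [2+2] cycloaddition of a ketene with an alkene to a cyclobutanone, 53 steps: -28.4 kcal/mol, 41%; a loss of carbon monoxide from a pyrrole-2,3-dione to an imidoylketene, 49 steps: +39.7 kcal/mol, 75%. At the more reliable ωB97M-V/def2-TZVP the median reaction energy for the loss of carbon monoxide from a pyrrole-2,3-dione to an imidoylketene would be about +31 kcal/mol in place of +39.7 kcal/mol.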